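The forecaster thought of one closed ring on seeing these structures. I write them down: `CC/[C:4](=[CH:7]/C)[O:5][B:2](C)C.[CH2:1]=[O:9]>>CC[C:4]([C@@H:7](C)[CH2:1][O:9][B:2](C)C)=[O:5]`. The step drawn here, read from left to right, is an aldol addition of a boron enolate to an aldehyde over a ring of six in which boron passes from the enolate's oxygen to the aldehyde's. Partner A is `C/[CH:7]=[C:4](/CC)[O:5][B:2](C)C`, which bears B2, C4, O5 and C7, and partner B is `[CH2:1]=[O:9]`, which bears C1 and O9.

I read the drawing next and commit to it. C7-C1 forms. B2-O9 forms. O5-B2 breaks. C4-O5 rises to a double bond. C7-C4 drops to a single bond, and so does O9-C1. Going round the ring, I pass O5, B2, O9, C1, C7 and C4, and then I am back at O5. Boron keeps its two methyl groups throughout. C4 keeps its ethyl group, and C7 keeps its methyl group. C1 keeps its two hydrogens.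

Now the reasoning from the structures alone. The forecaster judged partner B very electrophilic. It thought the dimethylboron group a strong activator. The forecaster pictured O9 bound to boron while C7 attacked C1. The forecaster reasoned that the barrier above the complex of the two partners should be low. The forecaster argued that boron would seize O9 readily. It expected B2-O9 to be well formed at the transition state and C7-C1 to be still long. The forecaster reasoned that an exothermic step with so reactive an electrophile should pass through an early transition state.

I leave that reasoning there and turn to the calculation. My first question is the energy. What follows is electronic energy at M06-2X/def2-TZVP on geometries from B3LYP-D3(BJ)/def2-SVP in the gas phase wherever nothing else is named, with each barrier counted from the complex of the two partners.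

What does it cost to reach the saddle point? I take the two partners one at a time. The electronic distortion energy of partner A at B3LYP-D3(BJ)/def2-SVP in the gas phase, 20.2 kcal/mol, is larger than that of partner B, 0.8 kcal/mol. Against that cost stands an electronic interaction energy of -18.3 kcal/mol between the two distorted partners at the transition state at B3LYP-D3(BJ)/def2-SVP in the gas phase. The 20.2 kcal/mol of electronic energy to distort partner A, the 0.8 kcal/mol of electronic energy to distort partner B and the electronic interaction energy of -18.3 kcal/mol between them add up to the barrier of 2.7 kcal/mol in electronic energy above the separated molecules at B3LYP-D3(BJ)/def2-SVP in the gas phase. The height I want comes out as a barrier of 10.1 kcal/mol in electronic energy above the complex of the two partners at M06-2X/def2-TZVP//B3LYP-D3(BJ)/def2-SVP in the gas phase. The blind forecast of 10.0 kcal/mol for the barrier in electronic energy above the complex of the two partners at M06-2X/def2-TZVP//B3LYP-D3(BJ)/def2-SVP in the gas phase came out 0.1 kcal/mol too low, which counts as a hit. The step as a whole comes to a reaction energy of -28.7 kcal/mol in electronic energy between the minima at the two ends of the path at M06-2X/def2-TZVP//B3LYP-D3(BJ)/def2-SVP in the gas phase.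

That finishes the heights. Next I go to the geometry. The ring at the saddle point is a chair. For the new carbon-carbon bond, the optimised structure has C7-C1 measuring 2.90 Å at the transition state. The forecast of 2.25 Å for C7-C1 came out 0.65 Å too short. Boron and its new oxygen come next, with B2-O9 measuring 1.92 Å. The forecast of 1.70 Å for B2-O9 came out 0.22 Å too short. B2-O9 at the transition state, 1.92 Å, is longer than O5-B2, 1.43 Å. At the start of the path I have O5-B2 measuring 1.37 Å at the reactant end of the path.

Lengths alone leave me short of the electrons, and I go to them now. By bond order is meant the Wiberg bond order in the IAO basis, by charge the IAO charge, at B3LYP-D3(BJ)/def2-SVP. I check the charge on each partner. Partner A has taken up 0.14 e of charge at the transition state, and partner B has given up 0.14 e of charge at the transition state.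

One question remains: how far have the bonds come? The saddle point carries a bond order of 0.07 for C7-C1 at the transition state, a bond order of 0.36 for B2-O9 and a bond order of 0.95 for O5-B2. On average the three forming and breaking bonds stand at 19% of their change in bond order. The calculation also assigns a synchronicity of 0.70 at the transition state. The blind forecast that the transition state would be early holds: this is an early transition state.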